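Look at the ring with me. The forecaster thought at once of a ring opening in which a single sigma bond is cleaved. The starting material is `N[C:5]1=[N:8][C:7](N)=[CH:3][CH2:2]1`, a ring of five atoms with an amino group on C5 and another on C7. The product is `N/[C:7](=[N:8]/[C-:5]=[NH2+])[CH:3]=[CH2:2]`, an open chain. Which bond has to go? C2-C5 breaks, and every other connection of the ring is kept. In the drawn product C2 is a terminal methylene end, C5 carries a formal negative charge, and the nitrogen attached to C5 carries a formal positive one.

How did the reasoning go on from there? The forecaster reasoned that the electron pair of the breaking bond would be pushed toward C5. It expected the amino group and N8 to give that pair some support. The forecaster pictured C2 as joining C3 in a vinyl group attached to C7. The forecaster judged that such a cleavage would be costly, since nothing strong would take up what C2 leaves behind. It expected the open chain to lie high above the ring. The forecaster concluded that the transition state should therefore be late, and that the breaking bond should be well stretched there. On the barrier, the forecaster thought of a thermally demanding cleavage, and it guessed accordingly.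

Now to the calculation. Start with geometry. The reacting atoms form a ring of five atoms at the transition state, and the path runs in one stage. The calculation places C2-C5 at 1.52 Å at the reactant end of the path. At the saddle point it gives C2-C5 at 2.36 Å at the transition state.

How far has the bonding changed by then? A word on terms: by bond order is meant the Wiberg bond order in the IAO basis, by charge the IAO charge, at B3LYP-D3(BJ)/def2-SVP. The calculation gives C2-C5 with a bond order of 0.31 at the transition state, and C2-C5 has made 74% of its change in bond order. Around the ring you find C2-C3 with a bond order of 1.58, C7-C3 with a bond order of 1.25 and C7-N8 with a bond order of 1.39.

Where does the charge go? At the start the calculation puts a charge of 0.28 e on C5 at the reactant end of the path and a charge of -0.27 e on C2. At the saddle point it puts a charge of 0.02 e on C5 at the transition state and a charge of -0.26 e on C2.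

Now you need energies. Here is the convention: energies are given in electronic energy at ωB97M-V/def2-TZVP//B3LYP-D3(BJ)/def2-SVP in the gas phase, unless something else is named, and a barrier is counted from the minimum at the reactant end of the path. How high is the climb? According to the calculation, the same saddle point gives a barrier in electronic energy above the minimum at the reactant end of the path in the gas phase of 45.8 kcal/mol at B3LYP-D3(BJ)/def2-SVP, 50.2 kcal/mol at M06-2X/def2-TZVP and 50.5 kcal/mol at ωB97M-V/def2-TZVP. And where does the path end? For the whole step the calculation gives a reaction energy of 45.4 kcal/mol in electronic energy between the minima at the two ends of the path at ωB97M-V/def2-TZVP//B3LYP-D3(BJ)/def2-SVP in the gas phase.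

That leaves the verdicts, one guess at a time. On the place of the saddle point along the path: the blind forecast that the transition state would be late holds: the saddle point is late. On the length of the breaking bond: the blind forecast of 2.25 Å for C2-C5 at the transition state came out 0.11 Å too short, which counts as a hit. On the height of the climb: the blind forecast of 52.0 kcal/mol for the barrier in electronic energy above the minimum at the reactant end of the path at ωB97M-V/def2-TZVP//B3LYP-D3(BJ)/def2-SVP in the gas phase came out 1.5 kcal/mol too high, which counts as a hit.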